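Let us start at the board with what is drawn: `CS/[CH:1]=[CH:4]/[CH:2]=[CH2:8].c1cc(C[CH:6]=[O:3])co1>>CS[C@@H:1]1[CH:4]=[CH:2][CH2:8][C@@H:6](Cc2ccoc2)[O:3]1`. The methylthio group sits on C1, one end of the diene, and C8 at the other end is a bare methylene end. The aldehyde carbon C6 carries a methylene carbon, and the furan ring hangs on that methylene. Two bonds form, C8-C6 and C1-O3. C2-C4 rises to a double bond, while C8-C2, C4-C1 and C6-O3 each drop to a single bond.

Now we swap the aldehyde for `O=CCc1ccco1` and keep the diene. The one change is the point of attachment on the furan. In the 2-furyl member the ring oxygen stands directly next to the attachment carbon, and in the 3-furyl member one ring carbon lies between them. That change sits further off, beyond the methylene, and touches no atom that gains a bond.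

What would we expect from the drawings alone? The forecaster reasoned that the ring could act on the aldehyde only inductively through a saturated carbon, and that this influence would be weak. The forecaster thought the 2-furyl group a little more electron withdrawing than the 3-furyl group. It expected a marginally more electrophilic aldehyde for the 2-furyl member. The forecaster expected the two barriers to come out about the same, with the 2-furyl member if anything very slightly lower.

Unless something else is named, an energy here is an electronic energy at ωB97M-V/def2-TZVP on geometries from B3LYP-D3(BJ)/def2-SVP in the gas phase and a barrier is counted from the separated molecules. The members are compared by their exo transition states, and the endo ones are left out. The blind forecast that the two barriers would come out about the same does not hold: the barrier in electronic energy above the separated molecules at ωB97M-V/def2-TZVP//B3LYP-D3(BJ)/def2-SVP in the gas phase for the 3-furyl member, 19.7 kcal/mol, is higher than that for the 2-furyl member, 18.4 kcal/mol. On the size of the gap, the blind forecast of 0.3 kcal/mol for the gap between the two barriers in electronic energy above the separated molecules at ωB97M-V/def2-TZVP//B3LYP-D3(BJ)/def2-SVP in the gas phase came out 1.0 kcal/mol too small. Read from one member to the other, the barrier in electronic energy above the separated molecules at ωB97M-V/def2-TZVP//B3LYP-D3(BJ)/def2-SVP in the gas phase of the 3-furyl member lies 1.3 kcal/mol above that of the 2-furyl member.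

So we go to the transition states. The furylmethyl group stands on C6. The next bond to ask about is C8-C6, and then C1-O3. By bond order is meant the Wiberg bond order in the IAO basis, at B3LYP-D3(BJ)/def2-SVP. Take the 3-furyl member: at the transition state of the 3-furyl member, C8-C6 is further along than C1-O3. Now the other isomer: C8-C6 is further along than C1-O3 at the transition state of the 2-furyl member. Setting the two on the board side by side, the two members are about the same in the C8-C6 distance, the C1-O3 distance, the share of its change in bond order that C8-C6 has made and the share of its change in bond order that C1-O3 has made, all at the transition state.

Where does the step end? The ring is closed in `CS[C@@H]1C=CC[C@@H](Cc2ccoc2)O1` and in `CS[C@H]1C=CC[C@H](Cc2ccco2)O1`. For these two products, the reaction energy in electronic energy between the separate, relaxed molecules of the two sides at ωB97M-V/def2-TZVP//B3LYP-D3(BJ)/def2-SVP in the gas phase for the 2-furyl member, -32.7 kcal/mol, is lower than that for the 3-furyl member, -31.5 kcal/mol.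

One last pair of numbers belongs on the board, taken from the calculation that supplied the geometries: the barrier in electronic energy above the separated molecules at B3LYP-D3(BJ)/def2-SVP in the gas phase for the 2-furyl member, 12.4 kcal/mol, is lower than that for the 3-furyl member, 14.6 kcal/mol.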